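How high is the barrier to turning this amide over? Here is the drawing.

`[NH:3]([C:5](=[O:1])[c:6]1ccc(cc1)F)[c:2]1n(C2CCCC2)c(-c2ccc(OC)cc2)c[n:7]1`

The moving part is C5-N3, the bond from the carbonyl carbon C5 to the nitrogen N3. The step is a rotation around the bond from carbon to nitrogen of an N-aryl amide. That nitrogen also carries H3 and the imidazole carbon C2, while C5 carries O1 and, through C6, the fluorophenyl ring. The imidazole holds a bare nitrogen N7 beside C2, a cyclopentyl ring on its other nitrogen, and a methoxyphenyl ring on the carbon next to that nitrogen. The source of energies and geometries is the neural network potential OrbMol v2.

The forecaster began from the usual secondary amide shape, with H3 opposite O1 and the imidazole ring beside the oxygen. The ring was thought to sit with N7 near H3 and its cyclopentyl side facing O1, which kept the lone pairs of O1 and N7 apart at the cost of some crowding. Twisting about C5-N3 was seen as breaking the overlap of the N3 lone pair with the carbonyl. That looked cheaper than in a simple alkyl amide, as the lone pair was already shared with C2 and its ring, and the fluorophenyl ring also fed the carbonyl. The cyclopentyl group seemed to strain the start, and the forecaster saw that strain easing during the twist. At the saddle, N3 was pictured going pyramidal, with its lone pair free to conjugate fully with the imidazole. On those grounds the forecaster committed to a moderate barrier, and pictured C5-N3 stretching toward a single bond once the amide resonance was gone.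

The measure is gas-phase electronic energy, from the starting minimum.

The computation yields an 11.9 kcal/mol barrier.

The path began from one starting conformer.

For the barrier the guess was 15.0 kcal/mol, 3.1 kcal/mol too high. The end minus the start comes to 0.0 kcal/mol, and the two count as level. In the starting form C2 stands on the side of O1, and in the final form H3 does. The torsion O1-C5-N3-H3 is about -175° in the starting form, 72° at the top of the barrier and about -5° in the final form. The torsion angle O1-C5-N3-C2 moves from about -15° in the starting form to -58° at the top of the barrier and to about -155° in the final form.

At the top of the barrier C5-N3 comes to 1.45 Å; it is 1.37 Å in the starting form and 1.38 Å in the final form. For the axis at the transition state the forecast came to 1.44 Å, 0.01 Å too short. C5-O1 stands at 1.20 Å at the top of the barrier, against 1.21 Å in the starting form and 1.21 Å in the final form, and C5-C6 comes to 1.48 Å at the top of the barrier, against 1.50 Å in the starting form and 1.50 Å in the final form. The total of the bond angles around N3 reads about 340° at the top of the barrier, against 357° in the starting form and 354° in the final form.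

Just one of the two ways over the top was calculated.

At the top of the barrier both groups on N3 lean toward O1, one on each face of the carbonyl plane. On the imidazole side, the twist about C2-N3 (zero when flat) goes from about 80° in the starting form to about 55° at the top of the barrier and to about 50° in the final form. A turn about C2-N3 comes with the motion, and a turn about C5-C6 comes with the motion.

The potential approximates ωB97M-V/def2-TZVPD.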